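`C[C:5]1=[CH:2][CH:7]=[CH:4][C:8](C)(C)[S:9]1`

Which groups sit on the atoms that react? The drawn ring has six atoms, one of them sulfur. S9 is bonded to C5 and C8. C8 is saturated and bears two methyl groups, while C5 bears one methyl group and a double bond to C2. C2, C7 and C4 each carry one hydrogen.

What does the drawing change? The reaction is `C[C:5]1=[CH:2][CH:7]=[CH:4][C:8](C)(C)[S:9]1>>C[C:5](/[CH:2]=[CH:7]\[CH:4]=[C:8](C)C)=[S:9]`.

The step drawn here, read from left to right, is a six-electron ring opening of a 2H-thiopyran, in which the bond from sulfur to the saturated ring carbon breaks, to an open-chain thiocarbonyl compound with a cis middle double bond.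

S9-C8 breaks. S9-C5 rises to a double bond, C2-C5 drops to a single bond, C7-C2 rises to a double bond, C4-C7 drops to a single bond and C8-C4 rises to a double bond.

What should this exchange cost? The forecaster reasoned that a carbon-sulfur single bond would give way to a carbon-sulfur double bond, and that sulfur would form a weak pi bond to carbon. It expected the closed ring to lie below the open chain. The methyl groups should keep the opening from being badly uphill. The forecaster reasoned that an unfavourable opening would place the transition state late toward the open form.

How high is the barrier? For the numbers, unless the sentence names something else, read every energy as electronic energy at ωB97M-V/def2-TZVP on geometries from B3LYP-D3(BJ)/def2-SVP in the gas phase and every barrier as measured from the reactant at its lowest located minimum. The calculation arrives at a barrier that comes to 32.3 kcal/mol in electronic energy above the reactant at its lowest located minimum at ωB97M-V/def2-TZVP//B3LYP-D3(BJ)/def2-SVP in the gas phase. The blind forecast of 28.0 kcal/mol for the barrier in electronic energy above the reactant at its lowest located minimum at ωB97M-V/def2-TZVP//B3LYP-D3(BJ)/def2-SVP in the gas phase was 4.3 kcal/mol too low.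

From where else can the climb be counted? The path has a minimum of its own at the reactant end. Counting from that point yields a barrier that comes to 32.3 kcal/mol in electronic energy above the minimum at the reactant end of the path at ωB97M-V/def2-TZVP//B3LYP-D3(BJ)/def2-SVP in the gas phase.

How far does the choice of level move the barrier? On the geometries optimised at B3LYP-D3(BJ)/def2-SVP, the saddle point's and those of the minima on both sides, the barrier in electronic energy above the reactant at its lowest located minimum in the gas phase comes to 24.4 kcal/mol at B3LYP-D3(BJ)/def2-SVP, 23.7 kcal/mol at B3LYP-D3(BJ)/6-31G(d), 24.6 kcal/mol at B3LYP-D3(BJ)/def2-TZVP, 28.5 kcal/mol at PBE0-D3(BJ)/def2-SVP and 32.3 kcal/mol at ωB97M-V/def2-TZVP.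

Two of the changes keep the functional and replace the basis set. In electronic energy in the gas phase, the change from B3LYP-D3(BJ)/def2-SVP to B3LYP-D3(BJ)/6-31G(d)//B3LYP-D3(BJ)/def2-SVP moves the barrier, counted from the reactant at its lowest located minimum, by 0.7 kcal/mol: the two values count as about the same. In electronic energy in the gas phase, the change from B3LYP-D3(BJ)/def2-SVP to B3LYP-D3(BJ)/def2-TZVP//B3LYP-D3(BJ)/def2-SVP moves the barrier, counted from the reactant at its lowest located minimum, by 0.2 kcal/mol: the two values count as about the same.

A third change replaces the functional and keeps the basis set. In electronic energy in the gas phase, the change from B3LYP-D3(BJ)/def2-SVP to PBE0-D3(BJ)/def2-SVP//B3LYP-D3(BJ)/def2-SVP raises the barrier, counted from the reactant at its lowest located minimum, by 4.1 kcal/mol.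

Where does the step lead? The opening shows a reaction energy that comes to 19.7 kcal/mol in electronic energy between the reactant and the product, each at its lowest located minimum at ωB97M-V/def2-TZVP//B3LYP-D3(BJ)/def2-SVP in the gas phase. The blind forecast of 8.0 kcal/mol for the reaction energy in electronic energy between the reactant and the product, each at its lowest located minimum at ωB97M-V/def2-TZVP//B3LYP-D3(BJ)/def2-SVP in the gas phase was 11.7 kcal/mol too low. The path shows a reaction energy that comes to 23.2 kcal/mol in electronic energy between the minima at the two ends of the path at ωB97M-V/def2-TZVP//B3LYP-D3(BJ)/def2-SVP in the gas phase. The geometry's own level shows a reaction energy that comes to 17.8 kcal/mol in electronic energy between the minima at the two ends of the path at B3LYP-D3(BJ)/def2-SVP in the gas phase.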